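`O=[N+]([O-])c1ccc([N:4]=[N+:5]=[N-:1])cc1.C[C:7]#[C:8]Br>>C[c:7]1[n:4](-c2ccc([N+](=O)[O-])cc2)[n:5][n:1][c:8]1Br`

`CC(C)(C)[N:4]=[N+:5]=[N-:1].C[C:7]#[C:8]Br>>CC(C)(C)[n:4]1[n:5][n:1][c:8](Br)[c:7]1C`

Each of the two reactions drawn here, read from left to right, is a 1,3-dipolar cycloaddition of an azide to an alkyne.

The 4-nitrophenyl member and the tert-butyl member share one alkyne and one azide unit. In the alkyne, C7 and C8 are joined by a triple bond; C7 carries a methyl group and C8 a bromine atom. In the azide unit, three nitrogen atoms form a chain in the order N4, N5, N1, with a formal positive charge drawn on N5 and a formal negative charge on the end atom N1. Each reaction forms two new bonds, N4-C7 and N1-C8, and as drawn breaks none. The two ends of the azide chain are then joined through the two alkyne carbons, so a ring closes. C7-C8 and N5-N1 remain in the product as bonds of that ring.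

The one group that is changed sits on N4, an atom that gains a bond. In the 4-nitrophenyl member, N4 is attached to a benzene ring that carries a nitro group para to N4. In the tert-butyl member, N4 is attached to a carbon atom bearing three methyl groups. Each product is a five-membered triazole ring made up of N4, N5, N1, C8 and C7, with the methyl group on C7, the bromine atom on C8, and the 4-nitrophenyl or tert-butyl group on N4.

Both members' barriers are counted from the separated molecules; which barrier is the lower is said only for gaps over 1.0 kcal/mol; both levels are asked on one set of geometries, optimised at B3LYP-D3(BJ)/def2-SVP; the numbers compared are electronic energies in the gas phase. At B3LYP-D3(BJ)/def2-SVP the calculation gives 16.0 kcal/mol for the 4-nitrophenyl member and 17.6 kcal/mol for the tert-butyl member; the 4-nitrophenyl member's is the lower by 1.6 kcal/mol. At B3LYP-D3(BJ)/def2-TZVP one finds a barrier of 18.7 kcal/mol for the 4-nitrophenyl member and of 20.9 kcal/mol for the tert-butyl member, a gap of 2.2 kcal/mol with the 4-nitrophenyl member as the lower. With the change of level the 4-nitrophenyl member's barrier moves by +2.7 kcal/mol and the tert-butyl member's by +3.3 kcal/mol; the gap, the tert-butyl member's barrier less the 4-nitrophenyl member's, goes from +1.6 kcal/mol to +2.2 kcal/mol: a move of 0.6 kcal/mol. Among 420 counted pairs that 327 reactions of the class form, the median size of a barrier's move is 3.9 kcal/mol, that of a gap's move 0.3 kcal/mol; 0.7 kcal/mol or less holds for eight of ten gaps; the order that is called at B3LYP-D3(BJ)/def2-SVP, in 226 pairs, stands at B3LYP-D3(BJ)/def2-TZVP in 183, is turned round in 1 and is too close to call in 42; this pair is among those counted. For a further pair of this class, carry the gap over from B3LYP-D3(BJ)/def2-SVP to B3LYP-D3(BJ)/def2-TZVP unchanged and allow 0.7 kcal/mol, which covers eight cases of ten; a single barrier is another matter: its median move, 3.9 kcal/mol, is at least twice the gap's, 0.3 kcal/mol; these numbers are on the change of level alone, not on how true either level is. The gap of this pair moves by 0.6 kcal/mol, which lies within the 0.7 kcal/mol of eight in ten; the 4-nitrophenyl member has the lower barrier at B3LYP-D3(BJ)/def2-SVP and at B3LYP-D3(BJ)/def2-TZVP alike: the order holds.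

How often such an estimate holds was counted on some computed cases of the class; for further cases it may hold less often.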